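`COC[C:4]1=[CH:8][CH:1]=[CH:6][C@H:2]1[SiH:7](C)C`

The drawn reactant is a five-membered carbon ring with two double bonds and one saturated ring carbon. That saturated carbon, C2, carries a hydrogen and the dimethylsilyl group. Its ring neighbour C4 carries the methoxymethyl group and stands in a double bond to C8, and the other double bond joins C1 and C6. The step as drawn is `COC[C:4]1=[CH:8][CH:1]=[CH:6][C@H:2]1[SiH:7](C)C>>COC[C@:4]1([SiH:7](C)C)[CH:8]=[CH:1][CH:6]=[CH:2]1`.

As drawn, from left to right, this step is a [1,5]-sigmatropic shift of a silyl group around a cyclopentadiene ring.

Which bonds change? On the right-hand side, Si7 sits on C4, which now holds both the silyl group and the methoxymethyl group, while C2 keeps its hydrogen. Si7-C4 forms and Si7-C2 breaks. Around the ring, C4-C8 drops to a single bond, C1-C6 drops to a single bond, C2-C6 rises to a double bond and C8-C1 rises to a double bond.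

Where do the structures come from? The saddle point and the minima on both sides were optimised at B3LYP-D3(BJ)/def2-SVP. Two other levels, B3LYP-D3(BJ)/6-31G(d) and ωB97X-D/def2-TZVP, are single points on those structures.

How high is the barrier at each of these levels? Energies are given in electronic energy at B3LYP-D3(BJ)/def2-SVP in the gas phase, unless something else is named, and a barrier is counted from the reactant at its lowest located minimum. The optimised structures themselves give a 14.9 kcal/mol barrier in electronic energy above the reactant at its lowest located minimum at B3LYP-D3(BJ)/def2-SVP in the gas phase. The first single point comes to a 15.2 kcal/mol barrier in electronic energy above the reactant at its lowest located minimum at B3LYP-D3(BJ)/6-31G(d)//B3LYP-D3(BJ)/def2-SVP in the gas phase. For the second single point, the calculation has a 14.7 kcal/mol barrier in electronic energy above the reactant at its lowest located minimum at ωB97X-D/def2-TZVP//B3LYP-D3(BJ)/def2-SVP in the gas phase.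

What separates the two ends of the step, reactant and product? The optimised minima give a 3.1 kcal/mol reaction energy in electronic energy between the separate, relaxed molecules of the two sides at B3LYP-D3(BJ)/def2-SVP in the gas phase. The first single point comes to a 2.9 kcal/mol reaction energy in electronic energy between the separate, relaxed molecules of the two sides at B3LYP-D3(BJ)/6-31G(d)//B3LYP-D3(BJ)/def2-SVP in the gas phase. The second one yields a 2.9 kcal/mol reaction energy in electronic energy between the separate, relaxed molecules of the two sides at ωB97X-D/def2-TZVP//B3LYP-D3(BJ)/def2-SVP in the gas phase.

How large is the shift of each barrier against the level of the geometry? Taking the single points in the same order, set against B3LYP-D3(BJ)/def2-SVP, B3LYP-D3(BJ)/6-31G(d)//B3LYP-D3(BJ)/def2-SVP moves the barrier, counted from the reactant at its lowest located minimum, by 0.3 kcal/mol, which counts as about the same, both in electronic energy in the gas phase. For the last of the three levels, set against B3LYP-D3(BJ)/def2-SVP, ωB97X-D/def2-TZVP//B3LYP-D3(BJ)/def2-SVP moves the barrier, counted from the reactant at its lowest located minimum, by 0.2 kcal/mol, which counts as about the same, both in electronic energy in the gas phase.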